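Begin at the reactant end of the path, before any bond has started to change, and put the two molecules side by side. The reaction as drawn is `O=[N+]([O-])c1ccc([C:4]#[N+:1][CH2-:8])cc1.C[N:9]=[CH2:3]>>C[N:9]1[CH2:8][N:1]=[C:4](c2ccc([N+](=O)[O-])cc2)[CH2:3]1`. As drawn, from left to right, this step is a 1,3-dipolar cycloaddition of a nitrile ylide to an imine.

What do you have on the left? One partner is the nitrile ylide `O=[N+]([O-])c1ccc([C:4]#[N+:1][CH2-:8])cc1`. Read its reacting chain from the ring side: C4, N1, C8. C4 is joined to N1 by a triple bond, and N1 carries a formal positive charge. C8 is a methylene end, joined to N1 by a single bond, and it carries a formal negative charge. What sits on these atoms? C4 bears a benzene ring, and that ring carries a nitro group at the position para to C4. N1 bears no group of its own, and C8 bears two hydrogens.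

The other partner is the imine `C[N:9]=[CH2:3]`. C3 and N9 are joined by a double bond. C3 is a methylene end with two hydrogens, and N9 carries a methyl group.

What has to happen to reach the right-hand side? Two bonds form. C4-C3 is a new bond, and it joins the carbon that bears the ring to the methylene end of the imine. C8-N9 is the other new bond, and it joins the methylene end of the ylide to the nitrogen that bears the methyl group. Does anything break? As drawn, no bond breaks. C3-N9 drops to a single bond, and C4-N1 drops to a double bond.

Now look at what comes out. The product `C[N:9]1[CH2:8][N:1]=[C:4](c2ccc([N+](=O)[O-])cc2)[CH2:3]1` is a five-membered ring. Walk round it from N9 and you meet C8, N1, C4 and C3, and from C3 you are back at N9. C4, N1 and C8 come from the ylide, C3 and N9 from the imine. C8 now stands between N1 and N9, and C3 stands between C4 and N9. Both are methylene carbons, each with its two hydrogens. And the formal charges on N1 and C8? The product is drawn with neither of them. Which groups simply ride along? The nitro-bearing ring stays on C4, and the methyl group stays on N9.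

Counted from the complex of the two partners, the energies are electronic, at B3LYP-D3(BJ)/def2-SVP in the gas phase; how far a bond has come is measured by the share made of its change in Wiberg bond order from end to end of the path. The barrier comes to 10.8 kcal/mol, the reaction energy to -57.4 kcal/mol. At the saddle point C4-C3 measures 2.35 Å (bond order 0.27) and C8-N9 measures 2.34 Å (bond order 0.23). The 31 steps of its class, computed alike, have a median of 26% for how far the two forming bonds have come at the saddle point, and eight of ten lie between 25% and 27%; here it is 25% on the mean: this step lies at the lower edge of that span, within a point of its end. Halved at the median of their reaction energies, -57.1 kcal/mol, these steps show a median of 26% at the saddle points of the more downhill half and of 27% in the other half: within a point of each other: in this class the two halves do not part; this step is of the more downhill half. Its class beside two others computed alike, in the order of their median reaction energies; each gives that median and the median of how far the bonds have come at the saddle points: this step's class, 31 steps: -57.1 kcal/mol, 26%; a cycloreversion of a primary ozonide to a carbonyl oxide and a carbonyl compound, 32 steps: -10.1 kcal/mol, 54%; a retro-hetero-Diels-Alder loss of sulfur dioxide from a sultine to a diene, 85 steps: +7.3 kcal/mol, 55%. In this step's class the bonds have come within one point of the class's median in eight of ten or more of the steps: so much to allow for on a next step of the class. With the geometries unchanged, a better level, ωB97M-V/def2-TZVP, gives this step a reaction energy of -65.0 kcal/mol. At ωB97M-V/def2-TZVP the median reaction energy for this step's class would be about -64 kcal/mol in place of -57.1 kcal/mol.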